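`Clc1ccc([C@H:8]2[CH:6]=[CH:5][CH2:1]2)cc1`

The case at hand starts from a cyclobutene that carries a single substituent. A para-chlorophenyl group stands on C8, one of the two saturated ring carbons, and C8 also bears one hydrogen. The neighbours of C8 in the ring are C1, a methylene carbon, and C6, one of the two alkene carbons. C5 is the other alkene carbon; it is joined to C6 and C1, and C5 and C6 each carry one hydrogen. The chlorine stands on the aryl ring, opposite the carbon attached to C8, and is bonded to none of the labelled atoms. The reaction as drawn is `Clc1ccc([C@H:8]2[CH:6]=[CH:5][CH2:1]2)cc1>>Clc1ccc(/[CH:8]=[CH:6]/[CH:5]=[CH2:1])cc1`. One molecule enters and one leaves, and the two structures hold the same atoms: the step is an isomerisation. The four-membered ring of the left side has no counterpart on the right side, where an open chain runs from the aryl group through C8, C6 and C5 to C1. Read bond by bond, the drawings show one bond lost and no pair of atoms newly joined. C8-C1 breaks, and this opens the ring. C8-C6 rises to a double bond, which stands directly on the aryl ring. C5-C1 rises to a double bond, with C1 as the methylene end of the chain. C6-C5 drops to a single bond, and it now links the two double bonds of a diene. The drawing gives the C8-C6 double bond as trans, with the aryl group and C5 on opposite sides. C8 is a stereocentre on the left side and an alkene carbon on the right side.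

No structure was relaxed in a solvent: each number there rests on single points at the gas-phase geometries and is set against the gas phase; energies are electronic, at B3LYP-D3(BJ)/def2-SVP, the barrier counted from the minimum at the reactant end of the path; 0.5 kcal/mol or less counts as about the same. For this opening of the ring the calculation gives a barrier of 27.3 kcal/mol in the gas phase. In acetonitrile the conductor-like model lowers the barrier by 0.1 kcal/mol and SMD raises it by 0.4 kcal/mol: both count as about the same as in the gas phase. In toluene the conductor-like model lowers the barrier by 0.1 kcal/mol and SMD raises it by 0.5 kcal/mol: both count as about the same as in the gas phase. In the conductor-like model the barrier comes out about the same in acetonitrile and in toluene: 0.0 kcal/mol apart. By charge is meant the IAO charge. The labelled atoms are the carbons of the cyclobutene ring as drawn, C8, C6, C5 and C1: at them C8-C1 breaks, C8-C6 rises to a double bond, C5-C1 rises to a double bond and C6-C5 drops to a single bond. The labelled atoms bear about as much charge, whatever its sign, at the transition state as at the reactant end of the path. In every 100 steps computed alike whose labelled atoms bear about as much charge, signs aside, at the transition state, acetonitrile in the conductor-like model lowers the barrier in 48, raises it in 17 and leaves it about the same in 35: this step belongs to the 35 with about the same barrier; in SMD acetonitrile leaves this step's barrier about the same.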